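A sulfinyl group and a trimethylsilylmethyl group stand at the two ends of the reacting allyl unit in the step as drawn, `C[Si](C)(C)C/[CH:5]=[CH:6]/[CH2:7][S@:8](C)=[O:9]>>C[Si](C)(C)C[C@@H:5]([O:9][S:8]C)[CH:6]=[CH2:7]`. As drawn, from left to right, this step is a [2,3]-sigmatropic rearrangement of an allylic sulfoxide or selenoxide (the Mislow-Evans type). In the reactant, C7 is a methylene carbon bonded to C6 and to S8, and S8 bears O9 and a methyl group and is drawn as a stereocentre. C5 and C6 share a double bond, drawn trans; C5 carries one hydrogen and the methylene carbon of the trimethylsilylmethyl group, and C6 carries one hydrogen. C5-O9 forms and C7-S8 breaks. C5-C6 and S8-O9 drop to single bonds and C6-C7 rises to a double bond. The product is a sulfenate ester: O9 stands between C5 and S8, and the other neighbour of S8 is a methyl group. C5 is a stereocentre in the product, bearing a hydrogen, the trimethylsilylmethyl group, O9 and C6, and C6 and C7 make up a terminal vinyl group. Every barrier is taken from the reactant at its lowest located minimum; barriers are told in electronic energy, at B3LYP-D3(BJ)/def2-SVP; every structure stays as optimised in the gas phase; a solvent model changes the energy alone. This step's barrier is 13.5 kcal/mol in the gas phase and 16.5 kcal/mol in a conductor-like polarizable continuum model of acetonitrile, a shift of +3.0 kcal/mol with the change of medium. With 157 steps of this class counted, the median of the shifts is +2.8 kcal/mol, and +1.9 kcal/mol to +3.4 kcal/mol is the span of eight in ten; this step belongs to those counted and lies within that span. When a further step of the class is taken up, the estimate of the barrier in the conductor-like model of acetonitrile is the value in the gas phase plus 2.8 kcal/mol, in most cases within 0.9 kcal/mol, the span's greatest distance from the median; the margin is on the shift alone, not on how true the continuum model is. Taking this step as the case, 13.5 kcal/mol plus 2.8 kcal/mol is 16.3 kcal/mol; the calculation in the conductor-like model of acetonitrile gives 16.5 kcal/mol; the gap, 0.2 kcal/mol, lies inside the margin; without the 2.8 kcal/mol of the rule the gap is 3.0 kcal/mol.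

How often such an estimate holds was counted on some computed cases of the class; for further cases it may hold less often.

B3LYP-D3(BJ)/def2-SVP puts this step's gas-phase barrier too low: on the same geometries ωB97M-V/def2-TZVP gives 25.8 kcal/mol.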